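Take the step as drawn, `C[O:3]/[C:1]([C:4](=[OH+])[CH:2]=[CH2:8])=[CH:7]\c1ccccc1>>C[O:3][C:1]1=[C:4](O)[CH+:2][CH2:8][C@@H:7]1c1ccccc1`, and begin with the groups. C7 carries a phenyl ring and one hydrogen, while C8 is a methylene end with two hydrogens. Bonded to C7 stands C1, which bears the methoxy group through O3. Bonded to C8 stands C2. Between C1 and C2 sits C4, the carbonyl carbon, whose oxygen is protonated and carries the formal positive charge. As drawn, from left to right, this step is a Nazarov cyclisation. What has to change? One bond forms, C8-C7, and it closes a five-membered ring through C1, C4 and C2. C8-C2 and C1-C7, both drawn double, each drops to a single bond, while C1-C4 rises from a single to a double bond. In the product the positive charge is drawn on C2, the hydroxyl group stands on C4, and C7 is a stereocentre.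

How close have C8 and C7 come at the transition state? The calculation finds a C8-C7 distance of 2.22 Å at the transition state, and the path ends with a C8-C7 distance of 1.55 Å at the product end of the path. By bond order is meant the Wiberg bond order in the IAO basis, by charge the IAO charge, at B3LYP-D3(BJ)/def2-SVP. How much of a bond exists between those two atoms at the saddle point? The structure there has a bond order of 0.36 for C8-C7 at the transition state, and C8-C7 has made 35% of its change in bond order. What has become of the drawn double bonds? The transition state carries a bond order of 1.43 for C8-C2 and a bond order of 1.24 for C1-C7. And the two bonds drawn single on both sides, C2-C4 and C1-O3? The same structure shows a bond order of 1.38 for C2-C4 and a bond order of 1.21 for C1-O3.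

Where does this point lie between reactant and product? This is an early transition state, and the path runs in one stage.

How high is the climb to it? Unless something else is named, an energy here is an electronic energy at ωB97M-V/def2-TZVP on geometries from B3LYP-D3(BJ)/def2-SVP in the gas phase, and a barrier is counted from the minimum at the reactant end of the path. In the calculation, with the saddle point and the minima on both sides kept as optimised at B3LYP-D3(BJ)/def2-SVP, the barrier in electronic energy above the minimum at the reactant end of the path in the gas phase comes to 11.9 kcal/mol at B3LYP-D3(BJ)/def2-SVP, 11.8 kcal/mol at B3LYP-D3(BJ)/6-31G(d), 11.7 kcal/mol at M06-2X/def2-TZVP, 11.4 kcal/mol at ωB97X-D/6-311+G(d,p) and 10.7 kcal/mol at ωB97M-V/def2-TZVP. And where does the step end? It comes out with a -21.6 kcal/mol reaction energy in electronic energy between the minima at the two ends of the path at ωB97M-V/def2-TZVP//B3LYP-D3(BJ)/def2-SVP in the gas phase.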